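`O[CH2:1][OH:4].O=[C:5]=[O:3]`

Two hydroxyl groups and two hydrogens sit on C1 in `O[CH2:1][OH:4].O=[C:5]=[O:3]>>O=[C:5]([O:3][CH2:1]O)[OH:4]`, and two doubly bonded oxygens sit on C5. This step is classed by the bonds that change in it: two carbon-oxygen bonds form, a carbon-oxygen bond breaks and a carbon-oxygen double bond becomes a single bond; the other members are steps that start from two molecules, taken from a public data set and computed anew, that share this pattern. In the steps of one class the same bonds change and the same ones share an atom; the members have at most 10 non-hydrogen atoms. The left molecule, `O[CH2:1][OH:4]`, is methanediol, with C1 as its methylene carbon and O4 as the oxygen of one of its hydroxyl groups. The right molecule, `O=[C:5]=[O:3]`, is carbon dioxide, with C5 at its centre and O3 as one of its two oxygens. The hydroxyl oxygen O4 passes from carbon to carbon: C1-O4 breaks and C5-O4 forms. O3 takes up the place on C1 that O4 gives up: C1-O3 forms, and C5-O3 drops to a single bond. At the saddle point the reacting atoms C1, O4, C5 and O3 form a ring of four atoms. The two molecules end up as one, `O=[C:5]([OH:4])[O:3][CH2:1]O`, in which O3 is new as a bridge between C5 and C1. C5 now bears three oxygens: the unlabelled one by its double bond, the bridging O3, and O4 as a hydroxyl group. C1 now bears O3, its unlabelled hydroxyl group and two hydrogens. Gas phase, electronic energies, barriers from the separated molecules; the geometries come from B3LYP-D3(BJ)/def2-SVP. From B3LYP/def2-SVP to B3LYP-D3(BJ)/def2-SVP this step's barrier goes from 62.3 kcal/mol to 59.5 kcal/mol: by -2.8 kcal/mol. The class's own record, 102 steps computed alike: a median move of -4.5 kcal/mol, eight of ten from -6.0 kcal/mol to -3.7 kcal/mol: this step lies over the upper end of that span. The barrier at B3LYP-D3(BJ)/def2-SVP of a next step computed alike is estimated by its barrier at B3LYP/def2-SVP with the class's median added, give or take 1.5 kcal/mol: in the class itself that held for eight of ten or more of the steps. This step's own barriers, 62.3 kcal/mol at B3LYP/def2-SVP and 59.5 kcal/mol at B3LYP-D3(BJ)/def2-SVP, differ by 2.8 kcal/mol; adding the median gives 57.8 kcal/mol and leaves 1.7 kcal/mol: outside the allowance. This step belongs to the 102 steps counted.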